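`C1CC[CH:5]=[N+:1]([O-:9])C1.c1cc(C[C:6]#[CH:4])co1`

Let us start with what stands on the board. The first partner is a six-membered ring. N1 carries a formal positive charge and the oxide oxygen O9, which carries the negative charge, and C5 sits double-bonded to N1 with one hydrogen and a ring methylene on it. The second partner is a terminal alkyne: C4 bears its hydrogen, and C6 bears a methylene group that leads to a furan ring.

Here is the step as drawn: `C1CC[CH:5]=[N+:1]([O-:9])C1.c1cc(C[C:6]#[CH:4])co1>>c1cc(C[C:6]2=[CH:4][O:9][N:1]3CCCC[C@H:5]32)co1`.

Two bonds form, C5-C6 and O9-C4, and C5-N1 drops to a single bond, while C4-C6 drops from a triple to a double bond. The product has a new five-membered ring fused to the six-membered one.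

The step drawn here, read from left to right, is a 1,3-dipolar cycloaddition of a nitrone to an alkyne.

The forecaster judged the orientation drawn to be the less favoured one. It reasoned that the substituent would be pushed toward the nitrone carbon. The forecaster thought the furan ring would act as an inert group. The forecaster argued that an alkyne should be less reactive than a comparable alkene. The forecaster reasoned that two new sigma bonds would replace two pi bonds of the reactants. It reasoned that the charge separation of the nitrone would be quenched. The forecaster expected a step that releases energy.

So how high is the barrier, and which barrier do we mean? For what comes now, the level is ωB97M-V/def2-TZVP//B3LYP-D3(BJ)/def2-SVP in the gas phase, the energies are given in electronic energy and a barrier is counted from the separated molecules, unless something else is named. The calculation finds a barrier of 13.4 kcal/mol above the separated molecules, in electronic energy at ωB97M-V/def2-TZVP//B3LYP-D3(BJ)/def2-SVP in the gas phase. On the height of this climb: the blind forecast of 19.0 kcal/mol for the barrier in electronic energy above the separated molecules at ωB97M-V/def2-TZVP//B3LYP-D3(BJ)/def2-SVP in the gas phase came out 5.6 kcal/mol too high.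

We now walk through the kinds of energy for this one saddle point. The first correction gives a barrier of 14.9 kcal/mol above the separated molecules, in electronic energy with zero-point energy at ωB97M-V/def2-TZVP//B3LYP-D3(BJ)/def2-SVP in the gas phase. The enthalpy of activation is the heat content of the saddle point minus that of the separated molecules, with zero-point and thermal vibrational energy counted in. Next comes a barrier of 14.4 kcal/mol above the separated molecules, in enthalpy at ωB97M-V/def2-TZVP//B3LYP-D3(BJ)/def2-SVP in the gas phase. Moving on, we reach a barrier of 27.9 kcal/mol above the separated molecules, in free energy (harmonic, 1 atm) at ωB97M-V/def2-TZVP//B3LYP-D3(BJ)/def2-SVP in the gas phase. A change of standard state gives a barrier of 26.1 kcal/mol above the separated molecules, in free energy (harmonic, 1 M) at ωB97M-V/def2-TZVP//B3LYP-D3(BJ)/def2-SVP in the gas phase. The treatment of the low modes then gives a barrier of 28.9 kcal/mol above the separated molecules, in free energy (low modes after Grimme, 1 atm) at ωB97M-V/def2-TZVP//B3LYP-D3(BJ)/def2-SVP in the gas phase. The last entry in this series is a barrier of 27.0 kcal/mol above the separated molecules, in free energy (low modes after Grimme, 1 M) at ωB97M-V/def2-TZVP//B3LYP-D3(BJ)/def2-SVP in the gas phase.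

Now the level of theory, with the geometries left untouched. The barrier in electronic energy above the separated molecules in the gas phase, always with the saddle point and the minima on both sides as optimised at B3LYP-D3(BJ)/def2-SVP, comes to 8.2 kcal/mol at B3LYP-D3(BJ)/def2-SVP, 7.6 kcal/mol at B3LYP-D3(BJ)/6-31G(d), 6.8 kcal/mol at PBE0-D3(BJ)/def2-SVP, 15.6 kcal/mol at ωB97X-D/def2-TZVP and 13.4 kcal/mol at ωB97M-V/def2-TZVP. Set against the geometry's own level, in electronic energy in the gas phase, the change from B3LYP-D3(BJ)/def2-SVP to B3LYP-D3(BJ)/6-31G(d)//B3LYP-D3(BJ)/def2-SVP moves the barrier, counted from the separated molecules, by 0.6 kcal/mol: the two values count as about the same. Likewise, in electronic energy in the gas phase, the change from B3LYP-D3(BJ)/def2-SVP to PBE0-D3(BJ)/def2-SVP//B3LYP-D3(BJ)/def2-SVP lowers the barrier, counted from the separated molecules, by 1.4 kcal/mol. And in electronic energy in the gas phase, the change from B3LYP-D3(BJ)/def2-SVP to ωB97X-D/def2-TZVP//B3LYP-D3(BJ)/def2-SVP raises the barrier, counted from the separated molecules, by 7.4 kcal/mol.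

We add the continuum media last. Here at B3LYP-D3(BJ)/def2-SVP, in electronic energy, a conductor-like polarizable continuum model of toluene in place of the gas phase raises the barrier, counted from the separated molecules, by 2.6 kcal/mol, while at B3LYP-D3(BJ)/def2-SVP, in electronic energy, the SMD (solvation model based on density) continuum model of toluene in place of the gas phase raises the barrier, counted from the separated molecules, by 3.1 kcal/mol. Then at B3LYP-D3(BJ)/def2-SVP, in electronic energy, a conductor-like polarizable continuum model of acetonitrile in place of the gas phase raises the barrier, counted from the separated molecules, by 4.7 kcal/mol, while at B3LYP-D3(BJ)/def2-SVP, in electronic energy, the SMD (solvation model based on density) continuum model of acetonitrile in place of the gas phase raises the barrier, counted from the separated molecules, by 4.5 kcal/mol.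

Where does the step lead? The path delivers a -36.4 kcal/mol reaction energy between the minima at the two ends of the path, in electronic energy at B3LYP-D3(BJ)/def2-SVP in the gas phase. We also find a -38.7 kcal/mol reaction energy between the minima at the two ends of the path, in electronic energy at ωB97M-V/def2-TZVP//B3LYP-D3(BJ)/def2-SVP in the gas phase. The calculation adds a -48.2 kcal/mol reaction energy between the separate, relaxed molecules of the two sides, in electronic energy at ωB97M-V/def2-TZVP//B3LYP-D3(BJ)/def2-SVP in the gas phase. The blind forecast of -40.0 kcal/mol for the reaction energy in electronic energy between the separate, relaxed molecules of the two sides at ωB97M-V/def2-TZVP//B3LYP-D3(BJ)/def2-SVP in the gas phase came out 8.2 kcal/mol too high.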